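`FC(F)(F)c1cccc([C@H:1]([CH:6]=[CH2:7])[S:8][C:4]#[N:5])c1>>FC(F)(F)c1cccc(/[CH:1]=[CH:6]/[CH2:7][N:5]=[C:4]=[S:8])c1`

`C1CCC([C@@H:1]([CH:6]=[CH2:7])[S:8][C:4]#[N:5])C1>>C1CCC(/[CH:1]=[CH:6]/[CH2:7][N:5]=[C:4]=[S:8])C1`

The pair shown is made of two reactions of a single class: from left to right as drawn, a [3,3]-sigmatropic rearrangement of an allylic cyanate or thiocyanate to an isocyanate or isothiocyanate each time.

The single change between the two structures: the group on C1 is a 3-(trifluoromethyl)phenyl group in the 3-(trifluoromethyl)phenyl member and a cyclopentyl group in the cyclopentyl member.

Left-hand side, in both members: an allylic thiocyanate. C1 carries the group, one hydrogen, S8 and the vinyl unit of C6 and C7, with C7 as its terminal methylene. S8 carries the cyano group of C4 and N5.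

Right-hand side, in both members: an allylic isothiocyanate, with C1 now an alkene carbon and C7 a methylene carbon on nitrogen.

Bonds to note: N5-C7 forms and S8-C1 breaks. C1-C6 rises to a double bond, C6-C7 drops to a single bond, and C4-S8 rises to a double bond. N5-C4 is triple on the left-hand side and double on the right-hand side.

Where the changed group sits: directly on C1 on both sides, so on an atom whose bonds change. On the left-hand side, that atom holds S8 and the group. On the right-hand side, it holds the group and is double-bonded to C6. N5-C7 lies further off, at the other end of the three-carbon chain, with C7 two carbons along from C1.

A reaction energy is, for both members, the difference between the reactant and the product, each at its lowest located minimum, left-hand side subtracted from right-hand side; the structures of reactants and products were optimised once, at B3LYP-D3(BJ)/def2-SVP, and their harmonic frequencies come from that level too; only the kind of energy changes; level and medium stay B3LYP-D3(BJ)/def2-SVP and the gas phase; two reaction energies within 1.0 kcal/mol of each other are too close to call; otherwise the more negative one is named as the lower; free energy is meant at 298.15 K, with each molecule as an ideal gas at 1 atm.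

The 3-(trifluoromethyl)phenyl member's reaction energy in electronic energy amounts to -17.4 kcal/mol, the cyclopentyl member's to -12.3 kcal/mol; the two differ by 5.1 kcal/mol, with the 3-(trifluoromethyl)phenyl member the lower.

Taken in free energy, the reaction energy is -17.1 kcal/mol in the 3-(trifluoromethyl)phenyl member's case and -12.8 kcal/mol in the cyclopentyl member's; the difference comes to 4.3 kcal/mol, and the lower value belongs to the 3-(trifluoromethyl)phenyl member.

The difference, the cyclopentyl member's reaction energy less the 3-(trifluoromethyl)phenyl member's, is what a formal exchange would cost or give: the cyclopentyl member's reaction forwards together with the 3-(trifluoromethyl)phenyl member's backwards.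

Between electronic energy and free energy the shifts in reaction energy are +0.3 kcal/mol for the 3-(trifluoromethyl)phenyl member, -0.5 kcal/mol for the cyclopentyl member; the difference reads +5.1 kcal/mol in electronic energy and +4.3 kcal/mol in free energy and so changes by 0.8 kcal/mol.

For this class the count runs over 205 pairs, which draw on 147 reactions: the median shift of a reaction energy is 0.6 kcal/mol in size, the median change of a difference 0.7 kcal/mol; eight in ten differences change by 1.3 kcal/mol or less; of 151 pairs with a lower member in electronic energy, that member is still the lower in free energy in 121, the other one in none, and the call is too close in 30; this pair is part of that count.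

For a pair of the class that was not counted, take the difference in free energy to be its value in electronic energy: within 1.3 kcal/mol of that value eight times out of ten; the lower member stays the lower in 121 of 151 pairs that can be ranked; for a single reaction energy the median shift, 0.6 kcal/mol, is not above the 0.7 kcal/mol by which a difference changes; the 1.3 kcal/mol reflects how the differences scatter, not how accurate the harmonic treatment is.

Carried over unchanged, this pair's difference would be off by 0.8 kcal/mol, within the 1.3 kcal/mol allowed; the 3-(trifluoromethyl)phenyl member stays the lower member, in electronic energy and in free energy.

How often such an estimate holds was counted on some computed cases of the class; for further cases it may hold less often.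

On the same geometries the more reliable ωB97M-V/def2-TZVP gives electronic reaction energies of -8.1 kcal/mol for the 3-(trifluoromethyl)phenyl member and -4.4 kcal/mol for the cyclopentyl member.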